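Looking at the two drawn structures, the forecaster thought of a ring closure in which a four-carbon diene adds across the double bond of the other molecule. To fix the names for my own later reading: partner A is `[CH2:4]=[CH:3]/[CH:5]=[CH:1]\Cl`, which bears C1, C3, C4 and C5, and partner B is `[CH2:7]=[C:8](CO)C(=O)OC`, which bears C7 and C8. The whole labelled reaction is `Cl/[CH:1]=[CH:5]\[CH:3]=[CH2:4].COC(=O)[C:8](CO)=[CH2:7]>>COC(=O)[C@@:8]1(CO)[CH2:4][CH:3]=[CH:5][C@H:1](Cl)[CH2:7]1`. What can be read straight off the drawing: C1 carries the chlorine, C4 is a plain methylene end, C7 is the methylene end of partner B, and C8 carries both the ester group and the hydroxymethyl group. C4-C8 forms and C1-C7 forms, so a six-membered ring closes. In the product C8 has four carbon neighbours.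

Now the reasoning behind the guesses, kept brief. The forecaster reasoned that C7 would be the end that C1 reaches readily, since it bears no substituent and was thought to be the more electron-poor end of partner B. It therefore expected C1-C7 to be the shorter of the two new contacts at the saddle point. The forecaster argued that C8 would be approached by C4 from a greater distance, since C8 carries two groups and becomes quaternary. For the barrier, the forecaster assumed that the diene would have to adopt the s-cis shape with the chlorine swung inward, and it reasoned that this should cost energy. It expected the load of groups on C8 to add to the cost, and it thought that bringing two molecules into one in the gas phase would add an entropic price. As to the look of the transition state, the forecaster pictured one contact well along and the other still open, and it concluded that the saddle point should lie in between the two ends of the path.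

On to the calculation, geometry to start with. The reacting atoms form a ring of six atoms at the saddle point, in the endo arrangement with the ester carbonyl group s-cis to the C8-C7 double bond, and the vibrational analysis shows a single imaginary frequency of 474i cm-1. Regarding the motion along that mode, of the stretching of the two forming bonds in the imaginary mode, C1-C7 makes up 71%. The contact at the chlorine-bearing carbon comes out as C1-C7 measuring 2.09 Å at the transition state. For this distance, the forecast of 2.15 Å for C1-C7 is 0.06 Å longer than the calculated value and counts as a hit. At the quaternary centre in the making, the optimised structure has C4-C8 measuring 2.51 Å. The forecast of 2.60 Å for C4-C8 is 0.09 Å longer than the calculated value and counts as a hit. For reference, the finished ring has C4-C8 measuring 1.57 Å at the product end of the path and C1-C7 measuring 1.52 Å.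

Next question for these notes: how high is the climb, and what is it made of? A convention is needed here: the level is ωB97M-V/def2-TZVP//B3LYP-D3(BJ)/def2-SVP in the gas phase and the energies are given in free energy (harmonic, 1 atm), unless something else is named; a barrier is counted from the separated molecules. A split of the electronic barrier into the cost of bending each partner and what they get back from each other is available, and in it the 22.9 kcal/mol of electronic energy to distort partner A, the 12.0 kcal/mol of electronic energy to distort partner B and the electronic interaction energy of -20.4 kcal/mol between them add up to the barrier of 14.5 kcal/mol in electronic energy above the separated molecules at B3LYP-D3(BJ)/def2-SVP in the gas phase. Between the two partners, the electronic distortion energy of partner B at B3LYP-D3(BJ)/def2-SVP in the gas phase, 12.0 kcal/mol, is smaller than that of partner A, 22.9 kcal/mol. The orbital side of the same question can be noted too: the gap from the HOMO of partner A to the LUMO of partner B at B3LYP-D3(BJ)/def2-SVP, 4.9 eV, is smaller than the gap from the HOMO of partner B to the LUMO of partner A at B3LYP-D3(BJ)/def2-SVP, 6.0 eV. The reaction as a whole has a reaction energy in free energy (harmonic, 1 atm) between the separate, relaxed molecules of the two sides at ωB97M-V/def2-TZVP//B3LYP-D3(BJ)/def2-SVP in the gas phase that comes to -27.2 kcal/mol. The number to remember for the step itself is a barrier of 39.6 kcal/mol in free energy (harmonic, 1 atm) above the separated molecules at ωB97M-V/def2-TZVP//B3LYP-D3(BJ)/def2-SVP in the gas phase. Concerning that height, the blind forecast of 29.0 kcal/mol for the barrier in free energy (harmonic, 1 atm) above the separated molecules at ωB97M-V/def2-TZVP//B3LYP-D3(BJ)/def2-SVP in the gas phase lies 10.6 kcal/mol under the calculated value.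

Last item: how far along is the bonding at the saddle point? One more convention: charges are IAO charges and bond orders are Wiberg bond orders in the IAO basis, at B3LYP-D3(BJ)/def2-SVP. The two new contacts show a C1-C7 bond order of 0.45 at the transition state and a C4-C8 bond order of 0.24. Within the diene part the calculation finds a C4-C3 bond order of 1.55, a C3-C5 bond order of 1.38 and a C5-C1 bond order of 1.42. The double bond of partner B is at a C8-C7 bond order of 1.43. Put as progress, C1-C7 has covered 44% of the way to its product bond order, and C4-C8 has covered 25% of the way to its product bond order. Over both, the two forming bonds have made 35% of their change in bond order on average. The same analysis assigns a synchronicity of 0.73 at the transition state. On where the saddle point sits along the path, the blind forecast that the transition state would be central does not hold: this is an early transition state.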